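Question: the reactant `C1CC1N1CC1` has two rival channels that both remove a hydrogen from a ring carbon next to nitrogen; what does each channel change, how far has each bond come at its saddle point, and how high is each barrier?

Begin with what the channels share. The reactant is one molecule in which a three-membered carbon ring hangs on the nitrogen of a three-membered ring of one nitrogen and two carbons. In both channels a methylene carbon bonded to nitrogen gives up one of its hydrogens. The fork lies in where that hydrogen is bound in the product.

Channel 1, written with its labels, is `C1CC1[N:2]1C[CH2:6]1>>C1CC1[NH+:2]1C[CH-:6]1`. The hydrogen H6 sits on C6 in the reactant and on N2 in the product. The bond C6-H6 breaks and the bond N2-H6 forms. Both rings are kept as drawn, and the product `[CH-:6]1C[NH+:2]1C1CC1` carries a formal positive charge on N2 and a formal negative charge on C6.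

Channel 2 is `C1[N:2]([CH:1]2[CH2:4][CH2:3]2)[CH2:10]1>>[CH3:4][CH:1]=[CH2:3].C1[N:2]=[CH:10]1`. Here the hydrogen H10 sits on C10 in the reactant and on C4, a methylene carbon of the all-carbon ring, in the product. The bond C10-H10 breaks and C4-H10 forms. In addition C1-N2 breaks and C4-C3 breaks. In the drawn product N2-C10 rises to a double bond, and C3-C1 rises to a double bond. The product side holds `C=CC` and `C1=NC1`. At the transition state the reacting atoms form a ring of six atoms.

Three questions are open. How far has each bond come at each saddle point? Do the bonds of one channel change evenly? How high are the two barriers?

On the measure used: the bond orders are of Wiberg's kind, in the IAO basis, at B3LYP-D3(BJ)/def2-SVP on the data set's geometries. For channel 1, N2-H6 has made 63% of its change in bond order at the transition state of channel 1, and C6-H6 has made 66% of its change in bond order. Averaged, the two forming and breaking bonds have made 64% of their change in bond order on average. On where this saddle point stands: the transition state of channel 1 is late.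

Channel 2 has four such bonds to ask about. For the hydrogen, C4-H10 has made 46% of its change in bond order at the transition state of channel 2, and C10-H10 has made 47% of its change in bond order. For the two heavy-atom bonds, C1-N2 has made 47% of its change in bond order, and C4-C3 has made 66% of its change in bond order. Three of the four can be set side by side: at the transition state of channel 2, C4-H10, C10-H10 and C1-N2 are about equally far along. The remaining one stands apart: at the transition state of channel 2, C1-N2 is less advanced than C4-C3. For the whole set, the four forming and breaking bonds have made 52% of their change in bond order on average at the transition state of channel 2, and the transition state of channel 2 is central.

How evenly do the bonds change in each channel? The computed answer is that the synchronicity at the transition state of channel 2, 0.90, is smaller than that at the transition state of channel 1, 0.98.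

Now the energies. As a convention, what follows is electronic energy at ωB97X-D3/def2-TZVP in the gas phase wherever nothing else is named, with each barrier counted from the reactant as the data set optimised it. The energies at ωB97X-D3/def2-TZVP are those of the data set of Grambow, Pattanaik and Green; the set checked for each saddle point that the motion of the imaginary mode fits the bonds that change and reports no path followed down from any of them; bond orders, charges and any energy named at B3LYP-D3(BJ)/def2-SVP are ours, on the data set's geometries. For the two product sides, the reaction energy in electronic energy at ωB97X-D3/def2-TZVP in the gas phase (between the two sides as the data set optimised them) on channel 1, 54.6 kcal/mol, is higher than that on channel 2, 21.7 kcal/mol. For the barriers, the calculation finds that going from channel 1 to channel 2 raises the barrier in electronic energy at ωB97X-D3/def2-TZVP in the gas phase (above the reactant as the data set optimised it) by 25.7 kcal/mol, from 69.4 kcal/mol to 95.1 kcal/mol. No winner is named among these channels: the data set holds further channels from this reactant that are not told here.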